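`CCC(=O)[N:2]=[S@@:8](C)[CH2:6][C:3](C)=[CH2:4]`

The bonds that have to be made and broken are C4-N2 and C6-S8, in the reaction drawn as `CCC(=O)[N:2]=[S@@:8](C)[CH2:6][C:3](C)=[CH2:4]>>CCC(=O)[N:2]([CH2:4][C:3](C)=[CH2:6])[S:8]C`. The step drawn here, read from left to right, is a [2,3] rearrangement of an allyl sulfilimine to an N-allyl sulfenamide. On the left stands the sulfilimine `[CH2:4]=[C:3](C)[CH2:6][S@:8](C)=[N:2]C(=O)CC`, and on the right the sulfenamide `[CH2:6]=[C:3](C)[CH2:4][N:2]([S:8]C)C(=O)CC`. In the sulfilimine, N2, S8, C6, C3 and C4 are linked in that order as one open chain, and the new bond joins its two ends. N2 carries a propanoyl group and is drawn with a double bond to S8. S8 bears a methyl group and is drawn as a stereocentre of defined configuration. C3 bears a methyl group, and C4 is the methylene end of the alkene. C4-N2 forms, which attaches that methylene carbon to nitrogen. C6-S8 breaks, which removes the allyl chain from sulfur. In the sulfenamide, the nitrogen-sulfur bond is drawn single and S8 is drawn with no stereocentre. C3-C6 rises to a double bond and C4-C3 drops to a single bond, which makes C6 the methylene end of the alkene on the product side. Each reaction energy is the difference between the reactant and the product, each at its lowest located minimum: what the product side has, less what the reactant side has; everything here is at B3LYP-D3(BJ)/def2-SVP in the gas phase, the geometries and harmonic frequencies too; throughout this class one molecule becomes another. The electronic reaction energy of this step, -28.6 kcal/mol, becomes -27.5 kcal/mol with zero-point energy: the correction amounts to +1.1 kcal/mol. Every vibration keeps some energy even at absolute zero, its zero-point energy, and the correction is the change of that energy; as many molecules leave as entered, and what changes is how stiff the vibrations are. Over 17,607 computed steps of every class in which one molecule becomes another (up to 26 non-hydrogen atoms), the corrections centre on a median of 0.0 kcal/mol, with four in five between -0.9 kcal/mol and +1.9 kcal/mol; for any such step of a class not counted here the rule by the count of molecules lets the electronic reaction energy stand as the estimate; margin 1.9 kcal/mol. Among 70 counted steps of this class the median correction is +1.1 kcal/mol; +0.6 kcal/mol to +1.3 kcal/mol holds four in five; this step lies inside that range. The class's own rule puts the reaction energy with zero-point energy of a further step of the class at its electronic reaction energy plus 1.1 kcal/mol, margin 0.5 kcal/mol, and at least four in five of the counted corrections lie that near the median; the margins told here describe the correction's spread, not the reaction energy's accuracy. Worked on this step, the rule by the count of molecules keeps -28.6 kcal/mol; the calculation has -27.5 kcal/mol; the two lie 1.1 kcal/mol apart, inside the count's margin of 1.9 kcal/mol. The class's rule on this step: -28.6 kcal/mol plus 1.1 kcal/mol gives -27.5 kcal/mol, which is the computed value to the tenth; on this step the class's rule is the closer of the two. Oxidised sulfur needs a larger basis than def2-SVP. With the geometries unchanged, a better level, ωB97M-V/def2-TZVP, gives this step an electronic reaction energy of -22.0 kcal/mol.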